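`n1c2[nH]cnc2c(nc1NC(c1ccc(cc1)-[c:3]1[n:7][n:11][c:5]([n:6][n:9]1)C)=O)NCC1CC1.[CH:1]1CC[CH:8]=1`

The question is how high the barrier of this step is and how long the bonds C3-C8 and C5-C1 are at its transition state: `n1c2[nH]cnc2c(nc1NC(c1ccc(cc1)-[c:3]1[n:7][n:11][c:5]([n:6][n:9]1)C)=O)NCC1CC1.[CH:1]1CC[CH:8]=1>>c1(NCC2CC2)nc(NC(c2ccc([C@:3]34[N:7]=[N:11][C@:5]([N:6]=[N:9]4)(C)[C@H:1]4[C@@H:8]3CC4)cc2)=O)nc2c1nc[nH]2`

The forecaster reasoned that the four ring nitrogens of the substrate should give it a very low-lying acceptor orbital and keep the barrier down. The forecaster saw the structures, the bonds that change, the method and what was asked, but no number. It reasoned that the cyclobutene should help because its alkene would bend and distort easily. It judged that this alkene would be much less activated than the most reactive partners. The forecaster assumed that the methyl group on C5 would donate weakly and slightly raise the acceptor level. It argued that the aryl group on C3 would lose part of its conjugation at a tetrahedral carbon. The forecaster concluded on one figure for the barrier from these opposing points. It expected an early transition state with both forming bonds long and the two ends differing only mildly. The forecaster reasoned that C5 should be the less hindered end, since it would carry only the methyl group. It argued that bonding at C5 first would leave developing density at C3, where the aryl ring could delocalise it. It expected C5-C1 to be slightly shorter than C3-C8.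

In kind, the step is a cycloaddition of an alkene to a tetrazine, as far as the bicycle that still holds nitrogen.

The substrate holds C3, C5 and the nitrogens N6, N7, N9 and N11 in one six-membered ring, with a methyl group on C5 and an aryl group on C3. In the drawn product C3-C8 and C5-C1 are new bonds, C8-C1 falls to a single bond, and N11-N7 and N9-N6 each rise to a double bond.

Energies come next. Gas-phase electronic energy is meant, counted from the separated molecules. The structures and energies were obtained with OrbMol v2, a neural network potential. The potential aims to copy ωB97M-V with def2-TZVPD. A small network taught on related steps at the potential's target DFT level corrected geometries and energies alike. The calculation gives an 8.4 kcal/mol barrier. The blind forecast of 11.0 kcal/mol for the barrier ended up 2.6 kcal/mol too high. For the whole step the same treatment has a -29.6 kcal/mol reaction energy between the separate, relaxed molecules of both sides. A single starting conformer underlies the barrier.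

How far have the bonds changed at the transition state? Charges and Wiberg bond orders were computed with GFN2-xTB. The forming bonds show a C3-C8 bond order of 0.28 at the transition state and a C5-C1 bond order of 0.31. The alkene of the cyclobutene has a C8-C1 bond order of 1.52. In the nitrogen ring the two nitrogen-nitrogen bonds have an N11-N7 bond order of 1.53 and an N9-N6 bond order of 1.55. On the side of C3 the ring has an N7-C3 bond order of 1.24 and a C3-N9 bond order of 1.22. On the side of C5 it has a C5-N11 bond order of 1.24 and a C5-N6 bond order of 1.23.

Lengths remain. For scale, the optimised structures have C3-C8 at 1.55 Å at the path's end and C5-C1 measuring 1.54 Å at the path's end. At the aryl-bearing carbon the computed geometry has a C3-C8 length of 2.17 Å in the transition state. The guess of 2.25 Å for C3-C8 came out 0.08 Å too long. At the methyl-bearing carbon the same geometry has C5-C1 measuring 2.12 Å in the transition structure. The guess of 2.19 Å for C5-C1 lay 0.07 Å too long.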